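What is drawn here, before anyone claims anything? The reactant `CO[C:6]1=[C:4](C(OC)OC)[CH2:9][S:5](=O)(=O)[CH2:7]1` is a five-membered ring. S5 carries two oxygens and stands between the methylene carbons C7 and C9. C6 is bonded to C7 and carries a methoxy group. C4 is bonded to C9 and carries a dimethoxymethyl group. C4 and C6 share the ring double bond.

The reaction as drawn is `COC(OC)[C:4]1=[C:6](OC)[CH2:7][S:5](=O)(=O)[CH2:9]1>>COC(OC)[C:4]([C:6](OC)=[CH2:7])=[CH2:9].O=[S:5]=O`. The step drawn here, read from left to right, is a cheletropic loss of sulfur dioxide from a 3-sulfolene to a diene. Two bonds break, C9-S5 and C7-S5. In the drawing, C9-C4 rises to a double bond, C6-C7 rises to a double bond, and C4-C6 drops to a single bond.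

What might one expect from these structures alone? The forecaster reasoned that nothing external attacked and that no new bond formed; it concluded that the path would have one stage. The forecaster argued that the methoxy group on C6 would ease the stretching of C7-S5, which is probably mistaken, since that group donates through the ring double bond to C4 and so is better placed to help C9-S5 break. It thought that the dimethoxymethyl group on C4 would offer C9-S5 no comparable help. The forecaster concluded that C7-S5 would change before C9-S5. The forecaster reasoned that both carbon-sulfur bonds would have to stretch before anything paid off. The forecaster judged the sulfone robust and put a figure on the barrier accordingly. The forecaster assumed a clearly exothermic step and judged that the transition state would be central.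

Now to test all of that against the calculation. By bond order is meant the Wiberg bond order in the IAO basis. Energies are given in electronic energy at B3LYP-D3(BJ)/def2-SVP in the gas phase, unless something else is named, and a barrier is counted from the minimum at the reactant end of the path.

On the climb, how long are C9-S5 and C7-S5? At 25% of the stretch of the path in which the bonds change the electronic energy at B3LYP-D3(BJ)/def2-SVP in the gas phase is 13.3 kcal/mol above the minimum at the reactant end of the path, with C9-S5 at 2.15 Å (bond order 0.53), C7-S5 at 1.93 Å (0.66).

Where does the transition state lie? The transition state lies at 46% of the stretch of the path in which the bonds change. The blind forecast that the transition state would be central holds: judged by how far the bond changes have come, the transition state is central.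

How high is the saddle point? The calculation gives a barrier in electronic energy above the minimum at the reactant end of the path at B3LYP-D3(BJ)/def2-SVP in the gas phase that comes to 17.4 kcal/mol. Beside it stands a barrier in electronic energy above the minimum at the reactant end of the path at ωB97M-V/def2-TZVP//B3LYP-D3(BJ)/def2-SVP in the gas phase that comes to 31.9 kcal/mol. On the height of the climb: the blind forecast of 31.0 kcal/mol for the barrier in electronic energy above the minimum at the reactant end of the path at B3LYP-D3(BJ)/def2-SVP in the gas phase was 13.6 kcal/mol too high.

Do the two carbon-sulfur bonds change together or one after the other? At the transition state, C7-S5 is less advanced than C9-S5. C9-S5 reaches half of its change at 40% of the stretch of the path in which the bonds change, and C7-S5 reaches half of its change at 58% of that stretch. As for the sequence, the blind forecast that C7-S5 would change before C9-S5 along the path has the numbers leaning against it: they put C9-S5 ahead, though not by enough on every measure for a firm call.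

And how many stages are there? The forecast that the path would run in one stage holds: the path has a single stage.

What is left of C9-S5 and C7-S5 further along? At 98% of the stretch of the path in which the bonds change the electronic energy at B3LYP-D3(BJ)/def2-SVP in the gas phase is 5.1 kcal/mol above the minimum at the reactant end of the path, with C9-S5 at 2.93 Å (bond order 0.04), C7-S5 at 2.60 Å (0.14).

At 98% of that stretch the path is not yet at its end: the energy there lies 7.3 kcal/mol above the minimum at the product end of the path. The whole step has a reaction energy in electronic energy between the minima at the two ends of the path at B3LYP-D3(BJ)/def2-SVP in the gas phase that comes to -2.2 kcal/mol. On the same geometries the more reliable ωB97M-V/def2-TZVP gives this step a reaction energy of +11.9 kcal/mol. In electronic energy the step is therefore uphill, not downhill.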